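Which bonds have to be made and broken to take `CC[N+:8](=[CH2:7])[C-:9](C#N)[C:5](C1OCCO1)=[O:4]>>CC[N:8]1[CH2:7][O:4][C:5](C2OCCO2)=[C:9]1C#N` from left to right, and what is the reaction energy of this step?

As drawn, from left to right, this step is a ring closure of an acyl azomethine ylide to a 4-oxazoline.

One bond has to be made, C7-O4, and the drawing shows none broken outright. The molecule on the left, `[CH2:7]=[N+:8](CC)[C-:9](C#N)[C:5](=[O:4])C1OCCO1`, is an open chain of five heavy atoms running C7, N8, C9, C5, O4. N8 bears the formal positive charge and an ethyl group, and C7, a methylene carbon, is double-bonded to it. C9 bears the formal negative charge and a cyano group. C5 is a carbonyl carbon, double-bonded to O4, and it also bears a dioxolane ring through the ring carbon that stands between that ring's two oxygens. C7 and O4 are the two ends of the chain, and the new bond C7-O4 joins them and closes a five-membered ring. The molecule on the right, `CC[N:8]1[CH2:7][O:4][C:5](C2OCCO2)=[C:9]1C#N`, is that ring. As drawn, C5-O4 drops to a single bond, N8-C7 drops to a single bond, and C9-C5 rises to a double bond. The formal positive charge on N8 and the formal negative charge on C9 are both gone from the drawing of the product, which carries no formal charge on any atom.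

The geometries, the harmonic frequencies and the energies all come from one level, B3LYP-D3(BJ)/def2-SVP in the gas phase; each reaction energy is the difference between the reactant and the product, each at its lowest located minimum: what the product side has, less what the reactant side has; the class is one in which one molecule becomes another; each species counts as an ideal gas at 1 atm, 298.15 K; what is called the entropy term is minus the temperature times the change of entropy: plus where entropy is lost, minus where it is gained. In electronic energy the reaction energy is -1.6 kcal/mol, in free energy -0.4 kcal/mol: this step's correction comes to +1.2 kcal/mol. The entropy term alone comes to +0.6 kcal/mol: as many molecules leave as entered, and what changes is mostly vibration; what is left of the correction, +0.6 kcal/mol, is zero-point energy and thermal enthalpy. Over all 17,607 computed steps in which one molecule becomes another, whatever their class, none larger than 26 non-hydrogen atoms, the correction has a median of +0.1 kcal/mol, and four in five lie between -1.6 kcal/mol and +3.1 kcal/mol; without a class to go by, the rule by the count of molecules gives the estimate: the electronic reaction energy itself, with a margin of 3.0 kcal/mol. Counting this class alone, 55 steps give a median correction of +1.3 kcal/mol, four in five between +0.8 kcal/mol and +1.8 kcal/mol; this step's own correction lies inside that range. The class's own rule puts the reaction energy in free energy of a further step of the class at its electronic reaction energy plus 1.3 kcal/mol, margin 0.5 kcal/mol, that range's farthest reach from its median, which covers at least four in five of the counted steps; both margins are on the correction between the two kinds of energy, neither on the level's own error. On this step the rule by the count of molecules adds nothing: -1.6 kcal/mol against -0.4 kcal/mol computed, 1.2 kcal/mol apart, inside the count's margin of 3.0 kcal/mol. By the class's rule the estimate is -1.6 kcal/mol plus 1.3 kcal/mol, or -0.3 kcal/mol: a gap of 0.1 kcal/mol to the computed -0.4 kcal/mol, inside that rule's margin of 0.5 kcal/mol; the nearer estimate is the class's.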